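In `CS[C:3]([O:9][CH2:5][CH2:6]C)=[S:8]>>C[CH:6]=[CH2:5].CS[C:3](=[O:9])[SH:8]`, H6-S8 forms, H6-C6 breaks and C5-O9 breaks. As drawn, from left to right, this step is a Chugaev elimination. The reactant `C[CH2:6][CH2:5][O:9][C:3](=[S:8])SC` is a dithiocarbonate ester: C3 bears the thione sulfur S8, a methylthio group and O9. O9 carries a propyl chain through its methylene carbon C5, and the neighbouring carbon C6 bears H6 and the terminal methyl group. At the saddle point the reacting atoms H6, S8, C3, O9, C5 and C6 form a ring of six atoms. One product is propene `[CH2:5]=[CH:6]C`, where C6-C5 rises to a double bond. The other is `CS[C:3](=[O:9])[SH:8]`, where O9-C3 rises to a double bond, C3-S8 drops to a single bond and S8 now bears the former H6. The geometries come from B3LYP-D3(BJ)/def2-SVP; the barriers, electronic energies in the gas phase, count from the reactant at its lowest located minimum. 40.2 kcal/mol at B3LYP/def2-SVP, 39.6 kcal/mol at B3LYP-D3(BJ)/def2-SVP: this step's barrier moves by -0.6 kcal/mol between the two. The 105 steps of its class computed alike show -0.4 kcal/mol in the median for that change, eight of ten between -1.7 kcal/mol and +0.7 kcal/mol: this step lies inside that span. A small median move, -0.4 kcal/mol: the allowance is what to mind; what carries over to a next step computed alike is the barrier at B3LYP/def2-SVP plus the class's median, with an allowance of 1.3 kcal/mol, as an estimate of the barrier at B3LYP-D3(BJ)/def2-SVP: of the steps counted, eight of ten or more bear that out. Taken as it is, this step's barrier at B3LYP/def2-SVP misses the one at B3LYP-D3(BJ)/def2-SVP by 0.6 kcal/mol; with the median added the sum reads 39.8 kcal/mol and misses by 0.2 kcal/mol: within the allowance. This step is one of the 105 steps counted.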